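`C=C(N)[C:5]12O[N:2]1[C:7](O)=[CH:6]2`

Only one bond has to go in this step: C5-N2 breaks. Nothing new has to be made. The starting material `C=C(N)[C:5]12O[N:2]1[C:7](O)=[CH:6]2` is a fused bicycle. C5 carries the aminovinyl group and is tied to the ring oxygen, to N2 and to C6; the oxygen is itself bonded to N2, so carbon, oxygen and nitrogen make up a small ring, and a second ring runs from C5 through C6 and C7 to N2. C7 bears the hydroxyl group. With the shared bond cut, the two small rings merge into one five-membered ring, `C=C(N)[c:5]1o[n:2][c:7](O)[cH:6]1`, in which the oxygen still links C5 and N2. In the drawings, the double bond that stood between C7 and C6 is redistributed around the new ring. At the saddle point the reacting atoms C5 and N2 form a ring of three atoms with the bridging oxygen.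

The geometries of the saddle point and of the minima on either side were optimised at B3LYP-D3(BJ)/def2-SVP in the gas phase; the other levels are single points on these structures. What does a chemist want to know from this? How high is the climb to open that shared bond? How much energy comes back once the five-membered ring is there? And how much do the answers move when the level is changed?

A word on conventions: unless something else is named, an energy here is an electronic energy at B3LYP-D3(BJ)/def2-SVP in the gas phase, and a barrier is counted from the minimum at the reactant end of the path.

For the climb, keeping the structures of the saddle point and of the minima on both sides as B3LYP-D3(BJ)/def2-SVP gave them, the barrier in electronic energy above the minimum at the reactant end of the path in the gas phase is 15.6 kcal/mol at B3LYP-D3(BJ)/def2-SVP, 15.8 kcal/mol at B3LYP/def2-SVP and 19.3 kcal/mol at M06-2X/def2-TZVP.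

Next, the energy of the whole step. At the geometry's own level the calculation gives a -74.5 kcal/mol reaction energy in electronic energy between the minima at the two ends of the path at B3LYP-D3(BJ)/def2-SVP in the gas phase. Leaving out the dispersion term, it gives a -74.3 kcal/mol reaction energy in electronic energy between the minima at the two ends of the path at B3LYP/def2-SVP//B3LYP-D3(BJ)/def2-SVP in the gas phase. The third level gives a -69.4 kcal/mol reaction energy in electronic energy between the minima at the two ends of the path at M06-2X/def2-TZVP//B3LYP-D3(BJ)/def2-SVP in the gas phase.

That leaves the shifts in the barrier, taken in the same order of levels. For the first of the single points, set against B3LYP-D3(BJ)/def2-SVP, B3LYP/def2-SVP//B3LYP-D3(BJ)/def2-SVP moves the barrier, counted from the minimum at the reactant end of the path, by 0.1 kcal/mol, which counts as about the same, both in electronic energy in the gas phase. For the second, set against B3LYP-D3(BJ)/def2-SVP, M06-2X/def2-TZVP//B3LYP-D3(BJ)/def2-SVP raises the barrier, counted from the minimum at the reactant end of the path, by 3.6 kcal/mol, both in electronic energy in the gas phase.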